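`Fc1cccc([C:8]#[N+:2][O-:9])c1.CS[C:4]#[C:1]C`

Which quantity changes along with the barrier when only the group on C4 is swapped in this ring closure?

That is a good question, and it pays to take it slowly, beginning with the drawing. Take the methylthio member as our example: `Fc1cccc([C:8]#[N+:2][O-:9])c1.CS[C:4]#[C:1]C>>CS[c:4]1[c:8](-c2cccc(F)c2)[n:2][o:9][c:1]1C`. On the left stands `Fc1cccc([C:8]#[N+:2][O-:9])c1`, and all five members use this molecule. A fluorophenyl ring sits on C8, C8 is triple-bonded to N2, and N2 carries O9. As drawn, N2 has a formal positive charge and O9 a formal negative one. Its partner here is `CS[C:4]#[C:1]C`, with a triple bond between C4 and C1. In every member C1 carries a methyl group, and C4 carries the group that varies.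

Now look at what has to happen. Two bonds form in each member, C8-C4 and O9-C1, and no bond is drawn as breaking. At the transition state the reacting atoms C8, N2, O9, C1 and C4 form a ring of five atoms. The product `CS[c:4]1[c:8](-c2cccc(F)c2)[n:2][o:9][c:1]1C` keeps that ring, with the fluorophenyl ring on C8, the methyl group on C1 and the methylthio group on C4. Notice where the varied group stands: directly on a reacting atom, the carbon that bonds to C8. Its neighbour C1 is the carbon that bonds to O9.

Next, sort the five partners by the atom that joins the group to C4. In the methylthio member that atom is sulfur, and in the methoxy member, `C[C:1]#[C:4]OC`, it is oxygen; each of these two has a methyl group beyond that atom. In the hydroxymethyl member, `C[C:1]#[C:4]CO`, and the trifluoromethyl member, `C[C:1]#[C:4]C(F)(F)F`, the joining atom is carbon. That carbon bears a hydroxyl group in the first of these and three fluorines in the second. In the bromo member, `C[C:1]#[C:4]Br`, a single bromine atom stands on C4.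

From here we have several questions, and we will take them one at a time. How high are the barriers? Where on the path does the transition state stand? Has one new bond come further than the other? And how is charge placed on the two carbons of the former triple bond?

Let us begin with the barriers. For all the energies that come, the level is ωB97M-V/def2-TZVP//B3LYP-D3(BJ)/def2-SVP in the gas phase, the energies are given in electronic energy and a barrier is counted from the separated molecules, unless something else is named. The lowest barrier in electronic energy above the separated molecules at ωB97M-V/def2-TZVP//B3LYP-D3(BJ)/def2-SVP in the gas phase in the series is 12.4 kcal/mol, for the trifluoromethyl member. Among the remaining members, the barrier in electronic energy above the separated molecules at ωB97M-V/def2-TZVP//B3LYP-D3(BJ)/def2-SVP in the gas phase for the methylthio member, 14.3 kcal/mol, and that for the hydroxymethyl member, 15.0 kcal/mol, are about the same. For the last two, the barrier in electronic energy above the separated molecules at ωB97M-V/def2-TZVP//B3LYP-D3(BJ)/def2-SVP in the gas phase for the bromo member, 15.6 kcal/mol, and that for the methoxy member, 15.9 kcal/mol, are about the same. Across the series, the calculation finds a range of 3.5 kcal/mol between the lowest and the highest value of the barrier in electronic energy above the separated molecules at ωB97M-V/def2-TZVP//B3LYP-D3(BJ)/def2-SVP in the gas phase in the series.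

Now we go inside the transition state. For all that comes from here on, charges are IAO charges and bond orders are Wiberg bond orders in the IAO basis, at B3LYP-D3(BJ)/def2-SVP. Where on the path does this structure stand? The transition state is early in all five members. On average the two forming bonds stand at 18% of their change in bond order at the transition state of the bromo member, and on average the two forming bonds stand at 19% of their change in bond order at the transition state of the trifluoromethyl member.

What about each of the two new bonds on its own? We start from C8-C4 at 2.28 Å and O9-C1 at 2.28 Å at the transition state of the methylthio member, and at the transition state of the methylthio member, C8-C4 and O9-C1 are about equally far along. The next geometry has C8-C4 at 2.31 Å and O9-C1 at 2.24 Å at the transition state of the trifluoromethyl member, and C8-C4 and O9-C1 are about equally far along at the transition state of the trifluoromethyl member. A third has C8-C4 at 2.28 Å and O9-C1 at 2.31 Å at the transition state of the bromo member, and C8-C4 and O9-C1 are about equally far along at the transition state of the bromo member. The two remaining geometries have C8-C4 at 2.23 Å and O9-C1 at 2.32 Å at the transition state of the hydroxymethyl member and C8-C4 at 2.25 Å and O9-C1 at 2.37 Å at the transition state of the methoxy member.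

How evenly do the two bonds change? One measure of this gives a synchronicity of 0.87 at the transition state of the methoxy member, a synchronicity of 0.89 at the transition state of the hydroxymethyl member and a synchronicity of 0.91 at the transition state of the bromo member. The other two structures come with a synchronicity of 0.92 at the transition state of the methylthio member and a synchronicity of 0.95 at the transition state of the trifluoromethyl member.

Let us turn to charge, beginning with the carbon that holds the varied group. In rising order of the charge on C4 at the transition state: the methylthio member, -0.27 e; the bromo member, -0.24 e; the trifluoromethyl member, -0.18 e; the hydroxymethyl member, -0.12 e; the methoxy member, 0.08 e. Does the charge on C4 go along with the barrier?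

Among the five members, in four of the six pairs that differ in both, the lower barrier in electronic energy above the separated molecules at ωB97M-V/def2-TZVP//B3LYP-D3(BJ)/def2-SVP in the gas phase goes with the more negative charge on C4 at the transition state, in the other two with the more positive: the two do not go one way together.

Now take the neighbouring carbon, which holds the methyl group in every member. The optimised structures have -0.08 e on C1 at the transition state of the methoxy member, -0.01 e on C1 at the transition state of the methylthio member and 0.01 e on C1 at the transition state of the hydroxymethyl member. The remaining two have 0.02 e on C1 at the transition state of the bromo member and 0.08 e on C1 at the transition state of the trifluoromethyl member. Does the charge on C1 go along with the barrier?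

Among the five members, in five of the six pairs that differ in both, the lower barrier in electronic energy above the separated molecules at ωB97M-V/def2-TZVP//B3LYP-D3(BJ)/def2-SVP in the gas phase goes with the more positive charge on C1 at the transition state, in the other one with the more negative.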